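What has to be made and what has to be broken in `c12c(O)cc(cc2O[C@H](c2ccc(cc2)OC)C/C1=N\NC(C[c:6]1[cH:9][nH]c2c1cccc2)=O)OC.[CH3:8]>>c12c(cccc1)[C:6](CC(N/N=C1/c3c(cc(OC)cc3O)O[C@@H](C1)c1ccc(OC)cc1)=O)[C@H:9]([CH3:8])N2`? Read the two drawn sides with care: C9-C8 forms, and neither side shows a bond cut. C6-C9 becomes a single bond. The drawing shows an addition of a small carbon radical to a ring carbon of a five-membered aromatic ring.

Next, what sits on the reacting atoms? C8 is the carbon of the methyl radical and carries three hydrogens. C9 carries one hydrogen and is bonded to the ring nitrogen, which bears its own hydrogen. C6 carries the methylene group that links the ring to the carbonyl group, and it is bonded to a carbon of the benzene ring. In the product C9 is a stereocentre holding the methyl group, and C6 holds the unpaired electron.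

None of that gives a geometry. How far apart are C9 and C8 at the saddle, and how long is C6-C9 there? The computation returns C9-C8 at 2.23 Å in the transition state and a C6-C9 distance of 1.39 Å at the transition state. What are these to be measured against? The ring bond shows a C6-C9 length of 1.36 Å at the path's reactant end and a C6-C9 distance of 1.50 Å at the path's product end. The new bond shows C9-C8 of length 1.53 Å at the path's end.

Only now is an energy worth asking for: how high is the barrier, and where does the step end? For what comes next, gas-phase electronic energy is meant, counted from the isolated molecules. Both geometries and energies were obtained with a neural network potential, OrbMol v2. The step has a barrier of 5.6 kcal/mol. Its balance is a reaction energy of -28.0 kcal/mol between the separate, relaxed molecules of the two sides. A single initial conformer underlies the barrier. The potential was fitted to ωB97M-V/def2-TZVPD. To match DFT on steps of this kind, the energy of the separated reactants was raised by four tenths of a kcal/mol.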